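Bonds to track in `CO[B:1](OC)[CH2:7][C:6](C1OCCO1)=[O:3]>>CO[B:1](OC)[O:3][C:6](C1OCCO1)=[CH2:7]`: B1-O3 has to be made and B1-C7 has to be broken.

As drawn, from left to right, this step is a 1,3-shift of boron from carbon to oxygen in an alpha-boryl ketone.

Left side: a ketone, with C6 double-bonded to O3. Boron B1 carries two methoxy groups and is bonded to C7, a methylene carbon that links it to C6. C6 also carries a cyclic acetal substituent, attached through the ring carbon that stands between the two ring oxygens. That dioxolane ring has five atoms, three carbons and two oxygens.

Right side: an enol borate, with no ketone left. Boron's three partners are now all oxygens, the two methoxy oxygens and O3, and O3 links B1 to C6. C6-O3 drops to a single bond. C7-C6 rises to a double bond. C7 is now a terminal methylene carbon with its two hydrogens, and C6 is an alkene carbon bearing O3 and the acetal ring. Reactant and product are isomers, and both are neutral as drawn, with no formal charge on any atom.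

By reaction energy is meant the difference between the reactant and the product, each at its lowest located minimum; all energies are electronic energies in the gas phase; both levels are run on one set of geometries, from B3LYP-D3(BJ)/def2-SVP. For this step the calculation gives a reaction energy of -13.3 kcal/mol at M06-2X/def2-TZVP and of -9.8 kcal/mol at ωB97M-V/def2-TZVP; the shift is +3.5 kcal/mol. Among the 68 steps counted for this class, the median shift is +2.8 kcal/mol and eight of ten fall between +2.5 kcal/mol and +3.6 kcal/mol; this step is among those counted and lies inside that span. As to a further step of the class, the reaction energy at ωB97M-V/def2-TZVP is estimated as the one at M06-2X/def2-TZVP plus 2.8 kcal/mol, usually to within 0.8 kcal/mol (how far that span reaches from its median); what the margin covers is the shift's spread among the counted steps, not the error of either level. For this step the rule yields -13.3 kcal/mol plus 2.8 kcal/mol, that is -10.5 kcal/mol; the value computed at ωB97M-V/def2-TZVP is -9.8 kcal/mol; the two values lie 0.7 kcal/mol apart, inside the margin.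

How often such an estimate holds was counted on some computed cases of the class; for further cases it may hold less often.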